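`CCC(=O)[C@H:6]1[CH2:4][C:9](C(F)(F)F)=[N:2]1>>CCC(=O)/[CH:6]=[N:2]/[C:9](C(F)(F)F)=[CH2:4]`

`O=[N+]([O-])c1ccc([C@@H:6]2[CH2:4][C:9](C(F)(F)F)=[N:2]2)cc1>>O=[N+]([O-])c1ccc(/[CH:6]=[N:2]/[C:9](C(F)(F)F)=[CH2:4])cc1`

The pair shown is made of two reactions of a single class: each time, from left to right as drawn, a four-electron ring opening of a 1-azetine.

One group is swapped: the propanoyl member carries a propanoyl group on C6, and the 4-nitrophenyl member carries a 4-nitrophenyl group on that carbon. On the left-hand side of each reaction stands a four-membered ring holding one nitrogen. Its atoms are C6, C4, C9 and N2. C9 bears the trifluoromethyl group, C4 is the ring methylene, and C6 holds the swapped group and one hydrogen. On the right-hand side of each reaction stands an open chain that runs C6, N2, C9, C4, with C4 as a methylene end.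

For both members, C4-C6 breaks, and that opens the ring. N2-C6 rises to a double bond. C4-C9 rises to a double bond. C9-N2 drops to a single bond.

The swapped group sits directly on C6, an atom whose bonds change, on both sides of each reaction. In the propanoyl member, the carbonyl carbon of the group is the atom bonded to C6, and the ethyl end stands on that same carbonyl carbon. In the 4-nitrophenyl member, a carbon of the benzene ring is the atom bonded to C6. The nitro group stands at the opposite end of that benzene ring, away from the atoms whose bonds change.

Neither the kind of energy nor the medium changes: each number is an electronic reaction energy in the gas phase; a difference of 1.0 kcal/mol or less is too close to call; above that, the lower reaction energy is the more negative or less positive one; right-hand side less left-hand side, taken between the reactant and the product, each at its lowest located minimum: that is either member's reaction energy; at neither level is a structure relaxed again: reactants and products stand as optimised at B3LYP-D3(BJ)/def2-SVP.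

At M06-2X/def2-TZVP the propanoyl member shows a reaction energy of -6.7 kcal/mol, the 4-nitrophenyl member one of -10.4 kcal/mol: a difference of 3.7 kcal/mol, and the 4-nitrophenyl member lies lower.

For the reaction energy at ωB97M-V/def2-TZVP the calculation returns -4.0 kcal/mol for the propanoyl member and -7.4 kcal/mol for the 4-nitrophenyl member: a difference of 3.4 kcal/mol, and the 4-nitrophenyl member lies lower.

Run the 4-nitrophenyl member's reaction forwards and the propanoyl member's backwards, on paper: the energy of that exchange is the 4-nitrophenyl member's reaction energy less the propanoyl member's.

From M06-2X/def2-TZVP to ωB97M-V/def2-TZVP, +2.7 kcal/mol is the shift of the propanoyl member's reaction energy and +3.0 kcal/mol that of the 4-nitrophenyl member's; the difference was -3.7 kcal/mol and becomes -3.4 kcal/mol: a change of 0.3 kcal/mol.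

For 399 counted pairs from 336 reactions of the class, one reaction energy shifts by 2.1 kcal/mol and a pair's difference by 0.2 kcal/mol (median sizes); in eight pairs out of ten the difference changes by 0.6 kcal/mol at most; for the 296 pairs that can be ranked at M06-2X/def2-TZVP, the ranking at ωB97M-V/def2-TZVP is the same in 273, reversed in none and too close to call in 23; this pair is one of the pairs counted for the class.

If a pair is a new one of this class, take the difference at ωB97M-V/def2-TZVP to be its value at M06-2X/def2-TZVP: within 0.6 kcal/mol of that value eight times out of ten; the lower member stays the lower in 273 of 296 pairs that can be ranked; one reaction energy alone shifts by 2.1 kcal/mol in the median, at least double the 0.2 kcal/mol of a difference; the accuracy of either level is not what these counts test.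

This pair's own difference changes by 0.3 kcal/mol between the two settings, within the rule's 0.6 kcal/mol; and the 4-nitrophenyl member keeps the lower reaction energy from M06-2X/def2-TZVP to ωB97M-V/def2-TZVP.

How often such an estimate holds was counted on some computed cases of the class; for further cases it may hold less often.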